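`CC[C:9]#[N+:4][CH2-:6].CCC[C:2](C)=[CH2:7]`

Look first at what sits on the alkene. All four alkene partners have a bare methylene end, C7, and a carbon, C2, that carries a methyl group and one other group. The partner that stays the same is `[CH2-:6][N+:4]#[C:9]CC`, with a reacting chain of three atoms, C6, N4 and C9. C6 is a methylene end with the formal negative charge, N4 has the formal positive charge and is triply bonded to C9, and an ethyl group sits on C9.

The propyl case, drawn with its labels, is `CC[C:9]#[N+:4][CH2-:6].CCC[C:2](C)=[CH2:7]>>CCC[C@:2]1(C)[CH2:6][N:4]=[C:9](CC)[CH2:7]1`. The same two bonds form in all four members: C9-C7 at one end of the alkene and C6-C2 at the other. C7-C2 drops to a single bond, and N4-C9 drops from a triple to a double bond. The product `CCC[C@:2]1(C)[CH2:6][N:4]=[C:9](CC)[CH2:7]1` is a five-membered cyclic imine. Its ring runs through C2, C6, N4, C9 and C7, and the ethyl group stays on C9. In every member C2 ends up with four carbon neighbours.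

What changes from member to member is the group on C2, so the variation sits right on a reacting atom. The alkene `[CH2:7]=[C:2](C)CCC` carries the propyl group, a plain chain of carbon and hydrogen. The alkene `[CH2:7]=[C:2](C)CC(=O)OC` carries the (methoxycarbonyl)methyl group: a methylene joined to C2, then the ester carbon with its two oxygens. The alkene `[CH2:7]=[C:2](C)C(=O)CC` carries the propanoyl group, whose ketone carbon is joined straight to C2, so the carbon-oxygen double bond sits in conjugation with C7-C2. In the transition state, that carbonyl group is s-trans to C7-C2. The alkene `[CH2:7]=[C:2](C)C1OCCO1` carries the 1,3-dioxolan-2-yl group, a saturated five-membered ring with two oxygens. The ring carbon between those oxygens is the atom joined to C2.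

That sorts the members by the atom on C2. In the propyl and (methoxycarbonyl)methyl members it is a methylene carbon. In the propanoyl and 1,3-dioxolan-2-yl members it is a carbon that bears oxygen, and of these two only the propanoyl group puts a double bond right next to C7-C2.

From structures like these one would expect the three-atom partner to be rich in electrons. The forecaster reasoned that its filled orbital would govern the encounter. The barrier should fall as the empty orbital of the alkene drops in energy, and groups that push electrons into the double bond should raise it. The forecaster expected that the propanoyl member would have the lowest barrier, because the conjugated ketone should pull the empty orbital down strongly. The forecaster thought that the two oxygens of the 1,3-dioxolan-2-yl group would withdraw density through the bonds, and it judged that this member would come next. The forecaster reasoned that the ester of the (methoxycarbonyl)methyl group would send only a weak pull through its saturated carbon, and it judged that this member would sit third. The forecaster expected that the propyl member would have the highest barrier, because a purely donating group should offer the transition state no help.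

Now to the calculation. The level is ωB97M-V/def2-TZVP//B3LYP-D3(BJ)/def2-SVP in the gas phase, the energies are given in electronic energy and a barrier is counted from the separated molecules, unless something else is named. On the barriers themselves, the blind forecast that the barriers would rise in the order the propanoyl member, the 1,3-dioxolan-2-yl member, the (methoxycarbonyl)methyl member and the propyl member holds: in rising order of the barrier in electronic energy above the separated molecules at ωB97M-V/def2-TZVP//B3LYP-D3(BJ)/def2-SVP in the gas phase: the propanoyl member, 0.8 kcal/mol; the 1,3-dioxolan-2-yl member, 6.0 kcal/mol; the (methoxycarbonyl)methyl member, 7.9 kcal/mol; the propyl member, 9.5 kcal/mol. That comes to a range of 8.7 kcal/mol between the lowest and the highest value of the barrier in electronic energy above the separated molecules at ωB97M-V/def2-TZVP//B3LYP-D3(BJ)/def2-SVP in the gas phase in the series. The method used for the geometries comes with a range of 9.4 kcal/mol between the lowest and the highest value of the barrier in electronic energy above the separated molecules at B3LYP-D3(BJ)/def2-SVP in the gas phase in the series. One of its entries carries a minus sign: a barrier for the propanoyl member of -2.9 kcal/mol in electronic energy above the separated molecules at B3LYP-D3(BJ)/def2-SVP in the gas phase.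

Next, the bonds at the saddle point. A word on terms first: by bond order is meant the Wiberg bond order in the IAO basis, by charge the IAO charge, at B3LYP-D3(BJ)/def2-SVP. How far along the path does the saddle point sit? The transition state is early in all four members. Start with the propyl member: C9-C7 has covered 24% of the way to its product bond order at the transition state of the propyl member, and at the transition state of the propyl member, C9-C7 and C6-C2 are about equally far along. The ester-bearing alkene comes next: C9-C7 has covered 24% of the way to its product bond order at the transition state of the (methoxycarbonyl)methyl member, and at the transition state of the (methoxycarbonyl)methyl member, C9-C7 and C6-C2 are about equally far along. With the acetal ring, C9-C7 has covered 24% of the way to its product bond order at the transition state of the 1,3-dioxolan-2-yl member, and at the transition state of the 1,3-dioxolan-2-yl member, C9-C7 and C6-C2 are about equally far along. The ketone gives this: C9-C7 has covered 25% of the way to its product bond order at the transition state of the propanoyl member. For the bond to C2, in rising order of the share of its change in bond order that C6-C2 has made at the transition state: the propanoyl member, 14%; the 1,3-dioxolan-2-yl member, 21%, and the (methoxycarbonyl)methyl member, 22%, and the propyl member, 23%, about the same.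

Does the reaction energy go along with the barrier here? In rising order of the reaction energy in electronic energy between the separate, relaxed molecules of the two sides at ωB97M-V/def2-TZVP//B3LYP-D3(BJ)/def2-SVP in the gas phase: the (methoxycarbonyl)methyl member, -80.1 kcal/mol, and the 1,3-dioxolan-2-yl member, -79.3 kcal/mol, about the same; the propyl member, -76.9 kcal/mol; the propanoyl member, -75.8 kcal/mol. Among the four members, in three of the five pairs that differ in both, the lower barrier in electronic energy above the separated molecules at ωB97M-V/def2-TZVP//B3LYP-D3(BJ)/def2-SVP in the gas phase goes with the higher reaction energy between the separate, relaxed molecules of the two sides, in the other two with the lower: the two do not go one way together; in one further pair the barrier differs though the reaction energy does not. The charges on the alkene carbons come next. The calculation places C2 with a charge of -0.01 e at the transition state of the propyl member and C2 with a charge of 0.00 e at the transition state of the (methoxycarbonyl)methyl member. The two alkenes with oxygen on the atom next to C2 have C2 with a charge of -0.03 e at the transition state of the 1,3-dioxolan-2-yl member and C2 with a charge of -0.06 e at the transition state of the propanoyl member. Does the charge on C2 at the transition state go along with the barrier? Among the four members, in every pair that differs in both, the lower barrier in electronic energy above the separated molecules at ωB97M-V/def2-TZVP//B3LYP-D3(BJ)/def2-SVP in the gas phase goes with the more negative charge on C2 at the transition state; in two further pairs the barrier differs though that charge does not.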